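`[CH2:4]=[N+:2]=[N-:3].c1cc(C[C:5]#[CH:8])co1>>c1cc(C[C:5]2=[CH:8][N:3]=[N:2][CH2:4]2)co1`

`COC(=O)[CH:4]=[N+:2]=[N-:3].c1cc(C[C:5]#[CH:8])co1>>COC(=O)[C@@H:4]1[N:2]=[N:3][CH:8]=[C:5]1Cc1ccoc1`

Each of the two reactions drawn here, read from left to right, is a 1,3-dipolar cycloaddition of a diazo compound to an alkyne.

The hydrogen member and the methoxycarbonyl member use the same alkyne. Its triple bond joins C5 and C8: C8 is the terminal carbon and carries a hydrogen, while C5 carries a methylene link to a furan ring, attached at a ring carbon separated from the ring oxygen by one further ring carbon. Both members also share the three-atom diazo unit, in which C4 is double-bonded to N2 and N2 is double-bonded to the terminal N3, with a formal positive charge on N2 and a formal negative charge on N3. In both members two bonds form, C4-C5 and N3-C8, and no bond breaks outright. C4-N2 drops to a single bond, and C5-C8 is triple in the alkyne and double in the product. The one group that differs stands on C4, an atom that gains a bond: C4 carries two hydrogens in the hydrogen member, and in the methoxycarbonyl member a methoxycarbonyl group replaces one of them. Each product is a neutral five-membered ring of C4, N2, N3, C8 and C5, with a double bond between N2 and N3 and the furan-bearing methylene on C5. C4 is the saturated ring carbon, and in the methoxycarbonyl member's product it is a stereocentre.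

The numbers compared are electronic energies in the gas phase; each structure is the one optimised at B3LYP-D3(BJ)/def2-SVP, whatever the level of its energy; either member's barrier starts from the separated molecules; two barriers that lie 1.0 kcal/mol or less apart count as too close to call.

The hydrogen member comes to a barrier of 17.7 kcal/mol at M06-2X/def2-TZVP, the methoxycarbonyl member to one of 20.6 kcal/mol; between the two lies a gap of 2.9 kcal/mol, the hydrogen member being the lower.

At ωB97M-V/def2-TZVP the calculation gives 16.4 kcal/mol for the hydrogen member and 18.5 kcal/mol for the methoxycarbonyl member; the gap is 2.1 kcal/mol, and the lower barrier is the hydrogen member's.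

Set against M06-2X/def2-TZVP, ωB97M-V/def2-TZVP moves the hydrogen member's barrier by -1.3 kcal/mol and the methoxycarbonyl member's by -2.1 kcal/mol; the gap, the methoxycarbonyl member's barrier less the hydrogen member's, goes from +2.9 kcal/mol to +2.1 kcal/mol: a move of 0.8 kcal/mol.

With 329 pairs of 315 reactions of this class counted, the median size of a barrier's move is 1.7 kcal/mol, that of a gap's move 0.2 kcal/mol; 0.5 kcal/mol or less is the move of eight gaps in ten; of the 252 pairs whose gap is called at M06-2X/def2-TZVP, the order at ωB97M-V/def2-TZVP is the same in 239, the reverse in none and too close to call in 13; this pair is one of those counted.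

As for a further pair of this class, the gap at ωB97M-V/def2-TZVP is estimated as the gap at M06-2X/def2-TZVP, plus or minus 0.5 kcal/mol in eight cases of ten; against a gap's 0.2 kcal/mol, a barrier's own median move is 1.7 kcal/mol: twice as much or more; these numbers leave aside how near either level comes to the truth.

Worked on this pair: a move of 0.8 kcal/mol, beyond the allowance of 0.5 kcal/mol; and the order stands: the lower barrier is the hydrogen member's at M06-2X/def2-TZVP and at ωB97M-V/def2-TZVP.

How often such an estimate holds was counted on some computed cases of the class; for further cases it may hold less often.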